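`Fc1c(F)c(F)c(N=[C:9]=[N:1]c2c(F)c(F)c(F)c(F)c2F)c(F)c1F.[O:3]=[CH:6][OH:7]`

Let us start with what sits on the reacting atoms. The central carbon C9 of the carbodiimide is bound to two nitrogens, N1 among them, and each nitrogen carries a benzene ring with five fluorines. In the acid, C6 carries one hydrogen, the doubly bonded O3 and the hydroxyl oxygen O7, which holds H7. On the board we have `Fc1c(F)c(F)c(N=[C:9]=[N:1]c2c(F)c(F)c(F)c(F)c2F)c(F)c1F.[O:3]=[CH:6][OH:7]>>Fc1c(F)c(F)c(/N=[C:9](/[NH:1]c2c(F)c(F)c(F)c(F)c2F)[O:3][CH:6]=[O:7])c(F)c1F`. Reading across, C9-O3 forms, N1-H7 forms and O7-H7 breaks. N1-C9 drops to a single bond, O3-C6 drops to a single bond, and C6-O7 rises to a double bond.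

The step drawn here, read from left to right, is an addition of a carboxylic acid to a carbodiimide over a ring of six, giving the O-acylisourea.

How high is the saddle point of this step? And when someone quotes one number for that barrier, which energy and which zero do they mean?

Let us write up the setting, unless another is named: electronic energy, ωB97M-V/def2-TZVP//B3LYP-D3(BJ)/def2-SVP, the gas phase, with a barrier measured from the separated molecules. In the calculation, this step has a 10.9 kcal/mol barrier at ωB97M-V/def2-TZVP//B3LYP-D3(BJ)/def2-SVP in the gas phase, in electronic energy, above the separated molecules. Next on the board comes the zero-point term. Zero-point energy is the vibrational energy that a molecule keeps even in its lowest vibrational state. With that term in place, we write down a 9.9 kcal/mol barrier at ωB97M-V/def2-TZVP//B3LYP-D3(BJ)/def2-SVP in the gas phase, in electronic energy with zero-point energy, above the separated molecules. Thermal terms bring us to a 9.2 kcal/mol barrier at ωB97M-V/def2-TZVP//B3LYP-D3(BJ)/def2-SVP in the gas phase, in enthalpy, above the separated molecules. Then comes free energy, where the computed step has a 22.5 kcal/mol barrier at ωB97M-V/def2-TZVP//B3LYP-D3(BJ)/def2-SVP in the gas phase, in free energy (harmonic, 1 atm), above the separated molecules. Changing the treatment of low modes leaves us with a 22.9 kcal/mol barrier at ωB97M-V/def2-TZVP//B3LYP-D3(BJ)/def2-SVP in the gas phase, in free energy (low modes after Grimme, 1 atm), above the separated molecules. Now we switch the standard state and write down a 20.6 kcal/mol barrier at ωB97M-V/def2-TZVP//B3LYP-D3(BJ)/def2-SVP in the gas phase, in free energy (harmonic, 1 M), above the separated molecules. The same switch with the other treatment of low modes leaves a 21.0 kcal/mol barrier at ωB97M-V/def2-TZVP//B3LYP-D3(BJ)/def2-SVP in the gas phase, in free energy (low modes after Grimme, 1 M), above the separated molecules.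

One question remains: from where do we count? The two partners can form a complex, and that minimum offers a second zero. That zero carries a 19.8 kcal/mol barrier at ωB97M-V/def2-TZVP//B3LYP-D3(BJ)/def2-SVP in the gas phase, in electronic energy, above the complex of the two partners. In free energy, the count comes to a 20.0 kcal/mol barrier at ωB97M-V/def2-TZVP//B3LYP-D3(BJ)/def2-SVP in the gas phase, in free energy (harmonic, 1 M), above the complex of the two partners. Counted from the complex of the two partners the barrier in electronic energy at B3LYP-D3(BJ)/def2-SVP in the gas phase is 12.3 kcal/mol higher than counted from the separated molecules. Keep basis-set superposition in mind: with a double-zeta basis, partners that sit close use each other's basis functions, so the complex and the saddle point both come out a few kcal/mol too low relative to the separated molecules.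

Where does the step lead? We write a reaction energy of -8.9 kcal/mol at ωB97M-V/def2-TZVP//B3LYP-D3(BJ)/def2-SVP in the gas phase, in electronic energy, between the minima at the two ends of the path. We also note a reaction energy of -6.0 kcal/mol at B3LYP-D3(BJ)/def2-SVP in the gas phase, in electronic energy, between the minima at the two ends of the path.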